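`C[C:7](CCC#N)([CH3:1])[N+:4](C)(C)[O-:3]`

The bond H1-O3 has to be made and the bonds H1-C1 and C7-N4 have to be broken: what are the molecules on the two sides of `C[C:7](CCC#N)([CH3:1])[N+:4](C)(C)[O-:3]>>C[C:7](CCC#N)=[CH2:1].C[N:4](C)[OH:3]`, and what changes at the reacting atoms? The step drawn here, read from left to right, is a Cope elimination.

The left side holds one molecule, the amine oxide `C[C:7]([CH3:1])(CCC#N)[N+:4](C)(C)[O-:3]`, in which O3 carries a formal negative charge and N4, bonded to O3, carries a formal positive charge. N4 also bears two methyl groups. C7 is a quaternary carbon: beside N4 it bears the methyl carbon C1, a second methyl group and a chain of two methylene groups ending in a cyano group. The right side holds two molecules, the alkene `[CH2:1]=[C:7](C)CCC#N` and the hydroxylamine `C[N:4](C)[OH:3]`. H1 is one of the three hydrogens on C1 in the amine oxide; in the hydroxylamine it stands on O3, which is now a hydroxyl oxygen. With C7-N4 lost, the carbon skeleton and the nitrogen part are separate molecules. C1-C7 rises to a double bond, with C1 a terminal methylene carbon and C7 the inner alkene carbon. N4 and O3 carry no formal charge on the right side.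

In this class one molecule becomes two; both reaction energies are taken between the separate, relaxed molecules of the two sides, the reactant side's energy being taken off the product side's; the level is B3LYP-D3(BJ)/def2-SVP in the gas phase, for geometries and harmonic frequencies too; 298.15 K, every species an ideal gas at 1 atm; the entropy term means minus the temperature times the entropy of the product side less that of the reactant side, so lost entropy shows as a plus. The electronic reaction energy of this step, 5.6 kcal/mol, becomes -12.2 kcal/mol in free energy: the correction amounts to -17.8 kcal/mol. -15.3 kcal/mol is the entropy term by itself: splitting one molecule into two trades vibration for translation and rotation; zero-point energy and thermal enthalpy make up the other -2.5 kcal/mol of the correction. Taking every class together, over 8,900 computed steps in which one molecule becomes two, none larger than 27 non-hydrogen atoms, the median of the corrections is -15.2 kcal/mol and four in five fall between -17.1 kcal/mol and -13.4 kcal/mol; for a step whose class is not counted, that gives the rule by the count of molecules: electronic reaction energy less 15.2 kcal/mol, margin 1.9 kcal/mol. The margin is too narrow for some kinds of splitting, though, which take off about 18 kcal/mol. Within the class, over 86 counted steps, the correction has its median at -17.2 kcal/mol; -18.5 kcal/mol to -16.3 kcal/mol holds four of five; the step told here stands inside that range. The reaction energy in free energy of a further step of this class is estimated as its electronic reaction energy less 17.2 kcal/mol, the margin being 1.3 kcal/mol (how far that range reaches from its median: at least four in five of the counted steps stay within that margin); such a margin covers the correction alone and says nothing of how accurate either reaction energy is. On this step the rule by the count of molecules gives -9.6 kcal/mol against -12.2 kcal/mol computed: 2.6 kcal/mol apart, outside the count's margin of 1.9 kcal/mol. With the class's median instead, 5.6 kcal/mol less 17.2 kcal/mol makes -11.6 kcal/mol, 0.6 kcal/mol away from the computed -12.2 kcal/mol, inside the class's margin of 1.3 kcal/mol; of the two the class's rule lands nearer.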